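Which groups sit on the atoms that react in `Cl[C:6]#[N+:1][O-:9].COC(=O)c1cccc(/[CH:2]=[N:8]/C)c1>>COC(=O)c1cccc([C@H:2]2[O:9][N:1]=[C:6](Cl)[N:8]2C)c1`? In the left-hand partner, C6 carries a chlorine atom. In the right-hand partner, C2 carries a hydrogen atom and a benzene ring, and N8 carries a methyl group.

As drawn, from left to right, this step is a 1,3-dipolar cycloaddition of a nitrile oxide to an imine.

What is each molecule on the reactant side? The nitrile oxide is a chain of four atoms: chlorine, C6, N1 and O9. It has a triple bond between C6 and N1, a formal positive charge on N1 and a formal negative charge on O9. The imine has a double bond between N8 and C2, and its benzene ring bears a methyl ester group meta to C2.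

What stands on the product side? There is one molecule, with no formal charges, in which C2, O9, N1, C6 and N8 are joined in a ring of five atoms. C2 now has four different neighbours: hydrogen, the benzene ring, O9 and N8. It is drawn with one defined configuration.

Which bonds are new, and which are gone? Two bonds form: C6-N8 and O9-C2. The C6-N1 bond drops to a double bond, and the N8-C2 bond drops to a single bond. No pair of atoms bonded on the reactant side is parted on the product side.

The two levels differ in how the energy is computed, not in the structures: the geometries are those of B3LYP-D3(BJ)/def2-SVP; each reaction energy is taken between the separate, relaxed molecules of the two sides; the energies are electronic, in the gas phase. This step's reaction energy reads -39.3 kcal/mol at B3LYP/def2-SVP and -46.4 kcal/mol at B3LYP-D3(BJ)/def2-SVP; the shift is -7.1 kcal/mol. Among the 77 steps counted for this class, the shift has its median at -7.3 kcal/mol; -8.3 kcal/mol to -5.7 kcal/mol holds eight of ten; this step is among those counted and lies inside that span. Given a further step of the class, the class's rule gives that step's reaction energy at B3LYP-D3(BJ)/def2-SVP as the one at B3LYP/def2-SVP less 7.3 kcal/mol, with a margin of 1.6 kcal/mol (how far that span reaches from its median); that margin is on the change of level alone. On this step: -39.3 kcal/mol less 7.3 kcal/mol gives -46.6 kcal/mol; the value computed at B3LYP-D3(BJ)/def2-SVP is -46.4 kcal/mol; the two values lie 0.2 kcal/mol apart, inside the margin; without the median shift the two values lie 7.1 kcal/mol apart.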